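How high is the barrier when a ruthenium hydride meets a ketone carbon that sits between two branched groups? The partners are a hydroxy ketone and a ruthenium dihydride pincer complex: `C[C@@H](O)[C@H](C)[C:2]([C@H]1CO[C@@]2(C)OC[C@@H]1[C@@H]2C)=[O:1].[RuH2:4]<-1<-2(<-[P](C)(C)CC[NH:6]1CC[P]2(C)C)<-[C-]#[O+]>>C[C@@H](O)[C@H](C)[C@@H:2]([C@H]1CO[C@@]2(C)OC[C@@H]1[C@@H]2C)[O-:1].[RuH+:4]<-1<-2(<-[C-]#[O+])<-[P](C)(C)CC[NH:6]1CC[P]2(C)C`

What happens here is the shift of a hydride from a pincer complex of ruthenium to a carbonyl group, as far as the ion pair. As the drawing has it, C2-H4 forms while Ru4-H4 breaks. The ketone carbon C2 carries O1, a side chain ending in a hydroxyl group, and a caged acetal. The ligands of Ru4 at the start include carbon monoxide and an amine pincer with two dimethylphosphino arms. Ru4 also carries a second hydride besides H4, and N6 of the pincer carries H6. Energies and structures come from OrbMol v2 (a neural network potential). The two molecules lie together as a single complex at the start.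

The forecaster had the structures, the type of step, the method and a remark on the start, and no number. The forecaster reasoned that the two hydrides opposite one another weakened each other's bonds, leaving H4 strongly hydridic and ready to leave. It weighed the carbon monoxide, which helped by accepting charge yet made the metal less electron-rich, and it judged that the small methyl groups on the phosphorus arms kept the metal open and donated well. It took the hold of H6 on O1 as charge built there to be the main stabilisation of the saddle point, with the side-chain hydroxyl offering a second hydrogen bond, a help it rated highly in the gas phase. Against this, it expected the branched neighbours of C2, the caged acetal among them, to slow the approach and reduce the electrophilicity of that carbon, and it settled on a modest barrier. It reasoned that the ion pair would lie slightly above the start, as the strong metal-hydride bond and the separated charge were only partly repaid by the new carbon-hydrogen bond and the two hydrogen bonds. From a mildly uphill step it inferred a somewhat late saddle point.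

OrbMol v2 approximates ωB97M-V/def2-TZVPD; a small network taught at this level on like steps corrected its electronic energies. Zero-point energy is left out of the electronic energies, and a hydrogen moves in this step. Energies are gas-phase electronic energy, measured from the starting form. The step passes through a saddle point 9.4 kcal/mol above the start. One arrangement and conformer of the partners was followed, and a lower one may exist. The end lies 5.3 kcal/mol above the start. The ion pair, an alkoxide at C2 and a ruthenium cation that retains its second hydride, faces 4.1 kcal/mol for the reverse step.

Geometry at the moving hydrogen comes next. C2-H4 is 1.62 Å at the saddle point, while at the saddle point Ru4-H4 measures 1.79 Å. The angle Ru4-H4-C2 is 138° at the saddle, and at the saddle point O1-C2 is 1.26 Å. On the pincer side, at the saddle point O1···H6 measures 2.03 Å, and N6-H6 is 1.03 Å in the transition structure. The angle N6-H6-O1 measures 146° at the saddle, and Ru4-N6 is 2.20 Å at the saddle point. H6 stays on N6, and at the end it holds O1 in an ion pair, and its own move was not followed. Though it is not drawn, at the end H4 is still held by Ru4 as well. Bond lengths at the start and the end are left out, as too few were checked. Only this one step of the cycle was calculated.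

Set against these values, the forecast stands as follows. The guess for the barrier, 10.0 kcal/mol, proved 0.6 kcal/mol too high, and the guess for end minus start, 4.0 kcal/mol, lay 1.3 kcal/mol too low. For C2-H4 at the saddle point the forecast stood at 1.60 Å, 0.02 Å too short, and for Ru4-H4 at the transition state the forecast came to 1.85 Å, 0.06 Å too long.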